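`Fc1c(F)c(F)c(-c2cnc[c:4]([N:6]=[N+:3]=[N-:2])[n:8]2)c(F)c1F`

In both molecules an azide group sits on C4 of a pyrazine ring, with N6 bound to C4 and N2 at the far end of the azide, and the ring nitrogen N8 stands directly beside C4. For the pentafluorophenyl member the ring closure is drawn as `Fc1c(F)c(F)c(-c2cnc[c:4]([N:6]=[N+:3]=[N-:2])[n:8]2)c(F)c1F>>Fc1c(F)c(F)c(-c2cnc[c:4]3[n:6][n:3][n:2][n:8]23)c(F)c1F`. The acetoxy member starts from `CC(=O)Oc1cnc[c:4]([N:6]=[N+:3]=[N-:2])[n:8]1`, and its reacting atoms carry the same labels. The one bond drawn as new is N8-N2, which joins the ring nitrogen to the azide end, so a fused ring closes across C4. The change between the two members lies on the carbon at the other side of N8, which carries either the pentafluorophenyl group or the acetoxy group. The varied group thus stands next to an atom that gains a bond.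

The forecaster reasoned that the ring closure would depend on the nucleophilicity of N8. The forecaster pictured the oxygen of the acetoxy group feeding lone-pair density into the ring. It expected that oxygen to raise the energy of the N8 lone pair as well, which is probably mistaken, since that lone pair lies in the ring plane and the oxygen's inductive pull should lower its energy. The forecaster argued that the pentafluorophenyl group would drain density from N8. The forecaster concluded that the acetoxy member should have the lower barrier and the pentafluorophenyl member the higher one. The forecaster expected the ester's own inductive pull to offset part of that difference.

What follows is electronic energy at ωB97M-V/def2-TZVP on geometries from B3LYP-D3(BJ)/def2-SVP in the gas phase, with each barrier counted from the minimum at the reactant end of the path, wherever nothing else is named. On the direction of the effect, the blind forecast that the acetoxy member would have the lower barrier does not hold: the barrier in electronic energy above the minimum at the reactant end of the path at ωB97M-V/def2-TZVP//B3LYP-D3(BJ)/def2-SVP in the gas phase for the acetoxy member, 22.8 kcal/mol, is higher than that for the pentafluorophenyl member, 21.4 kcal/mol. In the calculation, the barrier in electronic energy above the minimum at the reactant end of the path at ωB97M-V/def2-TZVP//B3LYP-D3(BJ)/def2-SVP in the gas phase of the acetoxy member lies 1.4 kcal/mol above that of the pentafluorophenyl member. On the size of that gap, the blind forecast of 1.5 kcal/mol for the gap by which the acetoxy member would lie below the other, both barriers taken in electronic energy above the minimum at the reactant end of the path at ωB97M-V/def2-TZVP//B3LYP-D3(BJ)/def2-SVP in the gas phase, came out 2.9 kcal/mol too large.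

At the transition state, the bond to ask about is N8-N2, closing at the atom beside the varied group. The charges are IAO charges and the bond orders are of Wiberg's kind, in the IAO basis, at B3LYP-D3(BJ)/def2-SVP. The two members are about the same in the share of its change in bond order that N8-N2 has made, the charge on N8 and the charge on N2, all at the transition state.

What remains is where the step ends. The reaction energy in electronic energy between the minima at the two ends of the path at ωB97M-V/def2-TZVP//B3LYP-D3(BJ)/def2-SVP in the gas phase for the acetoxy member, 2.7 kcal/mol, is higher than that for the pentafluorophenyl member, -1.5 kcal/mol. The method used for the geometries gives a barrier for the pentafluorophenyl member of 22.0 kcal/mol in electronic energy above the minimum at the reactant end of the path at B3LYP-D3(BJ)/def2-SVP in the gas phase. For the other member it gives a barrier for the acetoxy member of 23.9 kcal/mol in electronic energy above the minimum at the reactant end of the path at B3LYP-D3(BJ)/def2-SVP in the gas phase.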